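`C[N-:1][N:8](N=[NH2+])[CH:2](C)C`

Question: for the shift of the isopropyl carbon C2 between the two neighbouring nitrogens of `C[N-:1][N:8](N=[NH2+])[CH:2](C)C`, giving `C[N:1](/[N:8]=N/N)[CH:2](C)C`, how high is the barrier, what does the transition state look like, and how does a forecast made from the structures alone compare with the calculation?

To the forecaster the reactant was above all a species with separated charges. The forecaster reasoned that the negatively charged N1 would act as a strong internal nucleophile toward the migrating carbon. It reasoned that loss of the bond from N8 to C2 would let N8 take up a double bond to the next nitrogen, and that the charge separation would thereby collapse into a neutral product. The forecaster pictured the migrating carbon bridging both nitrogens in a three-membered arrangement. The forecaster concluded that the product should lie well below the reactant, and that the transition state should therefore be early. The breaking bond was expected to be stretched only a little beyond a normal single bond, and the forming bond was expected to be long still. The forecaster thought that the two methyl groups on the migrating carbon would stabilise its partial positive character. It reasoned that the bridging arrangement would cost something, but that the cancelling of the charges would keep the barrier moderate.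

What the drawn structures themselves show is brief. In the reactant C2 is bonded to N8, and N1 bears a methyl group and a formal negative charge. In the product C2 is bonded to N1, and no formal charges are drawn. C2-N8 breaks and C2-N1 forms, while the bond from N8 to the nitrogen bearing the terminal NH2 rises to a double bond and the bond from that nitrogen to the NH2 drops to a single bond. The reacting atoms N1, N8 and C2 make a ring of three atoms at the transition state.

Geometry comes next. The calculation places the migrating carbon at 2.08 Å for C2-N8 and 2.26 Å for C2-N1 at the transition state. For what follows, bond orders are Wiberg bond orders in the IAO basis and charges are IAO charges, at B3LYP-D3(BJ)/def2-SVP on the data set's geometries. The calculation gives a bond order of 0.32 for C2-N8 at the transition state and a bond order of 0.30 for C2-N1. On how far each bond has changed: C2-N8 stands at 66% of its change in bond order, and C2-N1 stands at 30% of its change in bond order. Over both bonds, on average the two forming and breaking bonds stand at 48% of their change in bond order. The charges of the three ring atoms come out as -0.27 e on N1, 0.09 e on C2 and -0.02 e on N8.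

Now the energies, with the convention stated beforehand: energies are given in electronic energy at B3LYP-D3/TZVP in the gas phase, unless something else is named, and a barrier is counted from the reactant as the data set optimised it on its own. The RGD1 data set reports no path followed from this saddle point at a DFT level; it assigned the saddle point to this reaction with a trained classifier; the energies, at B3LYP-D3/TZVP, are the set's own, and the bond orders and charges are ours, at B3LYP-D3(BJ)/def2-SVP on the set's geometries. The data set lists this step in the opposite direction: the side told here as the reactant is the one that it lists as the product, and the barrier told here is counted from the data set's own energies of the saddle point and of that side. For the shift of C2 the calculation gives a barrier of 50.2 kcal/mol in electronic energy at B3LYP-D3/TZVP in the gas phase (above the reactant as the data set optimised it on its own). Between the two sides it gives a reaction energy of -18.3 kcal/mol in electronic energy at B3LYP-D3/TZVP in the gas phase (between the molecules of the two sides, each as the data set optimised it on its own). For the back reaction it gives a reverse barrier of 68.6 kcal/mol in electronic energy at B3LYP-D3/TZVP in the gas phase (above the product as the data set optimised it on its own).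

The verdicts are taken item by item. On the height of the barrier: the blind forecast of 18.0 kcal/mol for the barrier in electronic energy at B3LYP-D3/TZVP in the gas phase (above the reactant as the data set optimised it on its own) came out 32.2 kcal/mol too low. On the position of the saddle point: the blind forecast that the transition state would be early does not hold: the transition state is central. On the breaking bond: the blind forecast of 1.85 Å for C2-N8 at the transition state came out 0.23 Å too short. On the forming bond: the forecast of 2.05 Å for C2-N1 came out 0.21 Å too short.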